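Which bonds have to be made and broken, by their atom labels, in `C[C:5](=[O:7])[O:2][CH2:4][CH2:8]F>>C[C:5]([OH:7])=[O:2].F[CH:8]=[CH2:4]`?

The step drawn here, read from left to right, is an ester pyrolysis (syn elimination of an acid from a carboxylic or carbonic ester).

Good question; let us go through the list patiently. One bond is made: H8-O7 forms. Two are broken: H8-C8 breaks and C4-O2 breaks. Three further bonds change their order as drawn: C8-C4 rises to a double bond, O2-C5 rises to a double bond, and C5-O7 drops to a single bond.

Now look at where those atoms stand in the reactant, `C[C:5](=[O:7])[O:2][CH2:4][CH2:8]F`, which is the fluoroethyl ester of acetic acid. C5 is the carbon of the ester group. It carries a methyl group, a double bond to O7 and a single bond to O2. O2 links C5 to C4, a methylene carbon that bears two hydrogens. C4 is joined to C8, and C8 bears a fluorine atom, H8 and one further hydrogen. So the hydrogen that has to change partners stands on the carbon that bears the fluorine, and the oxygen that receives it is O7, the doubly bonded oxygen of the ester group.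

Trace the path from H8 through C8, C4, O2, C5 and O7, and you have every atom named in the list of changing bonds. At the saddle point these reacting atoms form a ring of six atoms. The methyl group on C5 and the fluorine on C8 are bonded to the same atoms on both sides of the arrow.

Two molecules result: acetic acid, `C[C:5](=[O:2])[OH:7]`, with its new hydroxyl group at O7, and fluoroethene, `C=CF`, with its new carbon-carbon double bond.

B3LYP-D3(BJ)/def2-SVP for energies, geometries and harmonic frequencies alike, an ideal gas at 298.15 K and 1 atm; in this class one molecule passes through the saddle point, and barriers count from the reactant at its lowest located minimum.

The Gibbs free energy of activation is the electronic barrier plus the changes in zero-point energy and thermal enthalpy, plus the entropy term, which is minus the temperature times the change in entropy.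

This reaction's barrier: 51.9 kcal/mol in electronic energy, 47.1 kcal/mol in free energy; the correction is -4.8 kcal/mol.

Over 208 counted reactions of the class: a median of -4.8 kcal/mol, -5.8 kcal/mol to -3.8 kcal/mol for four in five; here it lies inside that range.

Taking 4.8 kcal/mol off the electronic barrier of each of these reactions gave the one in free energy to within 1.0 kcal/mol in at least four cases in five: the margin to keep.

Here: 51.9 kcal/mol less 4.8 kcal/mol leaves 47.1 kcal/mol, against 47.1 kcal/mol computed: 0.0 kcal/mol apart, inside the margin.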